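`[F:1][C:2][F:9].CC(C)(C1CCC1)[C:7]#[CH:4]`

C2-C4 and C2-C7 are the two bonds to be made in `[F:1][C:2][F:9].CC(C)(C1CCC1)[C:7]#[CH:4]>>CC(C)(C1CCC1)[C:7]1=[CH:4][C:2]1([F:1])[F:9]`, and no bond is drawn as broken.

As drawn, from left to right, this step is an addition of a singlet carbene to an alkyne (a cyclopropene forms).

Which molecules bring these atoms? One is difluorocarbene, `[F:1][C:2][F:9]`. Its single carbon, C2, is bonded to F1 and F9 and to nothing else. The other is the terminal alkyne `[CH:4]#[C:7]C(C)(C)C1CCC1`, whose triple bond joins C4 and C7.

What sits at the reacting atoms? C4 is the end of the alkyne and bears one hydrogen. C7 is its inner carbon and bears a quaternary carbon. That quaternary carbon holds two methyl groups and a cyclobutane ring, joined through one of the four ring carbons.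

What is new in the product? `CC(C)([C:7]1=[CH:4][C:2]1([F:1])[F:9])C1CCC1` holds a three-membered ring of C2, C4 and C7, and C4-C7 is drawn as the double bond of that ring. C2 now bears F1 and F9 along with its two ring bonds, while C7 keeps the quaternary carbon and C4 its hydrogen.

Barriers from the separated molecules, in electronic energy, in the gas phase, on geometries optimised at B3LYP-D3(BJ)/def2-SVP.

This step's barrier is 5.5 kcal/mol at B3LYP-D3(BJ)/def2-SVP and 8.3 kcal/mol at B3LYP-D3(BJ)/def2-TZVP: it moves by +2.8 kcal/mol. Computed alike, 112 steps of its class show a median move of +2.9 kcal/mol; eight of ten are found in the span from +2.1 kcal/mol to +3.5 kcal/mol: this step lies inside that span. Take what B3LYP-D3(BJ)/def2-SVP gives for the barrier of a next step computed alike, add the class's median, and the result estimates the B3LYP-D3(BJ)/def2-TZVP barrier within an allowance of 0.8 kcal/mol: eight of ten or more of the steps counted came within the allowance. By themselves this step's two barriers differ by 2.8 kcal/mol; the median puts the sum at 8.4 kcal/mol, a distance of 0.1 kcal/mol: within the allowance. This step is one of the 112 steps counted.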